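`Cc1cc[c:5]([O:8]/[CH:4]=[N:2]/c2ccccc2)cc1`

Question: which bonds change in this step, between which labelled atoms, and what does its barrier come to?

A benzene ring with a methyl group sits on O8 through its carbon C5, a phenyl group sits on N2, and C4, the carbon between O8 and N2, bears one hydrogen: `Cc1cc[c:5]([O:8]/[CH:4]=[N:2]/c2ccccc2)cc1>>Cc1cc[c:5]([N:2](c2ccccc2)[CH:4]=[O:8])cc1`. As drawn, from left to right, this step is a Chapman rearrangement.

The reactant is one neutral molecule with two benzene rings joined by a link of three atoms: O8, C4 and N2. The methyl group stands para to C5 on its ring, and it is attached to no reacting atom. C5 is a ring carbon with a single bond to O8. O8 has a single bond to C4, and C4 has a double bond to N2. N2 carries the phenyl group through a ring carbon that bears no label, and that bond stays as it is in the drawn product. One molecule goes in and one comes out, with no atom added or lost. The ring that holds C5 passes from oxygen to nitrogen.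

Four bonds change. C5-N2 forms as a new bond. C5-O8 breaks. O8-C4 rises to a double bond. C4-N2 drops to a single bond. No ring forms or opens in the drawn structures, and both benzene rings keep their six atoms.

In the product `Cc1cc[c:5]([N:2]([CH:4]=[O:8])c2ccccc2)cc1`, N2 bears three carbons: C5, C4 and the phenyl ring carbon. C4 is now the carbon of a formyl group, with its hydrogen and O8 as its other partners.

On geometries from B3LYP-D3(BJ)/def2-SVP throughout: electronic energies in the gas phase, with barriers from the reactant at its lowest located minimum.

This step's barrier is 49.4 kcal/mol at M06-2X/def2-TZVP and 45.8 kcal/mol at ωB97M-V/def2-TZVP: it moves by -3.6 kcal/mol.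

Over 117 steps of the class, computed alike, that change has a median of -3.1 kcal/mol; its middle eight tenths run from -3.9 kcal/mol to -2.7 kcal/mol: this step lies inside that span.

In eight of ten or more of these steps the class's median, added to the barrier at M06-2X/def2-TZVP, gave the barrier at ωB97M-V/def2-TZVP to within 0.8 kcal/mol: on a next step of the class computed alike allow for that much.

For this step the sum is 46.3 kcal/mol and the barrier at ωB97M-V/def2-TZVP 45.8 kcal/mol: 0.5 kcal/mol apart, within the allowance; taken as it is, the barrier at M06-2X/def2-TZVP misses that at ωB97M-V/def2-TZVP by 3.6 kcal/mol; this step is itself among the 117 steps counted.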